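Notes for later; read the labels with care. What sits at the reacting atoms in `[CH:8]#[N+:5][CH2-:7].CC(C)OC[C:4]#[CH:3]>>CC(C)OC[C:4]1=[CH:3][CH:8]=[N:5][CH2:7]1`? The ylide `[CH:8]#[N+:5][CH2-:7]` is a chain of three heavy atoms: C8 carries one hydrogen and a triple bond to N5, N5 carries the formal plus charge, and C7 is a methylene end with the formal minus charge. Neither carbon end of this chain bears any group beyond its hydrogens. The alkyne `CC(C)OC[C:4]#[CH:3]` has a terminal carbon, C3, with one hydrogen, and an inner carbon, C4, with the side chain. Going outward from C4, that chain is a methylene group, then the ether oxygen, then an isopropyl group. So the one substituent of the whole reacting set sits on C4, and the oxygen stands one atom away from that carbon. The product is `CC(C)OC[C:4]1=[CH:3][CH:8]=[N:5][CH2:7]1`.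

As drawn, from left to right, this step is a 1,3-dipolar cycloaddition of a nitrile ylide to an alkyne.

Now the account of the atoms. Two bonds form. C8-C3 forms between the hydrogen-bearing end of the ylide and the terminal alkyne carbon. C7-C4 forms between the methylene end of the ylide and the alkyne carbon that holds the side chain. No bond breaks as drawn. Walk round the product: C4, C3, C8, N5, C7 and back to C4, a five-membered ring with one nitrogen in it. C3-C4 is a triple bond in the alkyne and drops to a double bond in the ring. C8 and N5 are drawn with a double bond in the product, and the formal charges of the ylide are gone, so the drawn product is neutral at every atom. No hydrogen moves: C3 and C8 each keep one, and C7 keeps two. The side chain passes through as drawn and stays on C4, which is now a ring carbon. C7 is now a ring methylene standing between C4 and N5, so the substituted ring carbon is separated from the nitrogen by that one atom.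

How far a bond has come means the share that it has made of its change in Wiberg bond order between the path's two ends; energies are electronic, at B3LYP-D3(BJ)/def2-SVP, in the gas phase, counted from the complex of the two partners. 9.6 kcal/mol is the barrier, -89.8 kcal/mol the reaction energy. The saddle point in numbers: C8-C3 2.41 Å (bond order 0.23) and C7-C4 2.51 Å (bond order 0.20). At the saddle point the two forming bonds have come 20% of their way on the mean; its class, 207 steps computed alike, has a median of 19%, with eight of ten from 16% to 20%: this step lies at the upper edge of that span, within a point of its end. Halved at the median of their reaction energies, -86.8 kcal/mol, these steps show a median of 18% at the saddle points of the more downhill half and of 19% in the other half: within a point of each other: in this class the two halves do not part; this step is of the more downhill half. Three classes computed alike, in the order of their median reaction energies, each with that median and with the median of how far the bonds have come at its saddle points: this step's own class, 207 steps: -86.8 kcal/mol, 19%; 48 steps of the kind an uncatalysed four-centre hydrosilylation of an imine: -28.6 kcal/mol, 46%; 78 steps of the kind a selenoxide syn elimination: -6.5 kcal/mol, 46%. A next step of this step's class has 3 points to allow for around the class's median: eight of ten or more of its steps keep within that.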